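Look at the step as drawn: `c1cc(cc2ccc(-c3c[c:6]c(c(c3)C(C)(C)C)OC[CH:8]=[CH2:2])cc21)CO>>c12cc(ccc2cc(-c2c[c:6]3c(c(C(C)(C)C)c2)OC[C@H:8]3[CH2:2])cc1)CO`. What sits on or next to the reacting atoms? C6 is a carbon of the benzene ring and carries the radical, with no hydrogen on it. One ring neighbour of C6 bears the oxygen of the allyl group, and the next ring carbon along bears a tert-butyl group. The naphthalene unit with its hydroxymethyl group is attached two ring positions away from C6 on the other side. In the allyl group, C8 is the inner alkene carbon, joined to the methylene on oxygen, and C2 is the terminal methylene.

Which bonds have to change, then? C8-C6 forms. C2-C8 falls to a single bond. You find no bond that breaks as drawn. The product holds a new five-membered ring with the oxygen inside it. C2 stands outside that ring and carries the radical. The reaction is a five-membered ring closure by an aryl radical onto an allyl group.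

So how far apart are the two joining carbons at the saddle point, and what has become of the alkene bond there? For the alkene, the calculation gives a C2-C8 distance of 1.32 Å at the path's reactant end. The saddle point shows C8-C6 of length 2.34 Å in the transition structure, beside a C2-C8 separation of 1.34 Å at the saddle point. The closed ring shows a C8-C6 distance of 1.52 Å in the path's last minimum, next to C2-C8 measuring 1.48 Å at the product end of the path.

How high is the barrier? For the energies, counting starts at the reactant-side minimum, with gas-phase electronic energy. A neural network potential named OrbMol v2 yielded both geometries and energies. You get a barrier of 2.2 kcal/mol. And the product side? The step comes with a -35.5 kcal/mol reaction energy, from one end of the path to the other. The barrier is that of a single initial conformer. The potential was fitted to ωB97M-V/def2-TZVPD.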